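Which groups sit on the reacting atoms? The drawing shows them: `COC(=O)[N-:4][N+:9](C)=[CH2:1].c1cncc([C:3]#[CH:5])c1>>COC(=O)[N:4]1[N:9](C)[CH2:1][C:3](c2cccnc2)=[CH:5]1`.

The step drawn here, read from left to right, is a 1,3-dipolar cycloaddition of an azomethine imine to an alkyne.

What does the first molecule carry? `[CH2:1]=[N+:9](C)[N-:4]C(=O)OC` is a chain of C1, N9 and N4. C1 is a methylene end, double-bonded to N9. N9 has a formal positive charge and bears a methyl group. N4 has a formal negative charge, is singly bonded to N9 and bears a methoxycarbonyl group through its carbonyl carbon.

What does the second molecule carry? `[CH:5]#[C:3]c1cccnc1` is a terminal alkyne, with C3 and C5 joined by a triple bond. C5 bears one hydrogen. C3 bears a pyridine ring, attached at a ring carbon with one further carbon between it and the ring nitrogen.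

Which bonds change? Two bonds form: C1-C3 joins the methylene end to the alkyne carbon that bears the pyridine ring, and N4-C5 joins the nitrogen that bears the methoxycarbonyl group to the alkyne carbon that bears the hydrogen. C1-N9 drops to a single bond. C3-C5, triple in the alkyne, is a double bond in the product.

What does the product look like? N4 and N9 are neutral as drawn in `COC(=O)[N:4]1[CH:5]=[C:3](c2cccnc2)[CH2:1][N:9]1C`, a ring of five atoms that runs N4, N9, C1, C3, C5 and back to N4.

Every barrier here is an electronic energy at B3LYP-D3(BJ)/def2-SVP; the zero of every barrier is the separated molecules; every structure stays as optimised in the gas phase; a solvent model changes the energy alone.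

This step has a barrier of 5.4 kcal/mol in the gas phase and one of 8.8 kcal/mol in a conductor-like polarizable continuum model of acetonitrile, a shift of +3.4 kcal/mol with the change of medium.

Looking at all 187 counted steps of this class, eight of ten shifts lie from +1.7 kcal/mol to +5.7 kcal/mol, around a median of +3.1 kcal/mol; this step belongs to those counted and lies within that span.

As for a further step of this class, the barrier in the conductor-like model of acetonitrile is estimated as the one in the gas phase plus 3.1 kcal/mol, in most cases within 2.6 kcal/mol, the span's greatest distance from the median; what the margin covers is the shift's spread among the counted steps, not a model's error; more than half of the median shift is margin here (2.6 kcal/mol of 3.1 kcal/mol): the direction carries to a further step, the size much less so.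

This step's barrier by the rule is 5.4 kcal/mol plus 3.1 kcal/mol, which is 8.5 kcal/mol, and the calculation in the conductor-like model of acetonitrile has 8.8 kcal/mol, and that leaves 0.3 kcal/mol, inside the margin; had nothing been added, 3.4 kcal/mol would lie between the two.

How often such an estimate holds was counted on some computed cases of the class; for further cases it may hold less often.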